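Which bonds have to change in `C/[N:7]=[N+:6](\C)[N-:1]C.FC(F)(F)[C:2]#[C:8]C(F)(F)F>>C[N:7]1[N:6](C)[N:1](C)[C:8](C(F)(F)F)=[C:2]1C(F)(F)F`, what does each reacting atom carry, and what barrier does the step have in two kinds of calculation, set beside the steps of its class?

As drawn, from left to right, this step is a 1,3-dipolar cycloaddition of an azimine to an alkyne.

Two bonds have to be made, N7-C2 and N1-C8, and the drawing shows none broken outright. N7-N6 drops to a single bond, and C2-C8 drops to a double bond. N6-N1 is drawn as a single bond on both sides of the arrow.

The azimine is an open chain of three nitrogen atoms, N7, N6 and N1, and each of them bears one methyl group. N7 is the doubly bonded end of the chain and has no formal charge. N6, the middle atom, has a positive formal charge, and N1, the other end, has a negative formal charge, which leaves the molecule neutral overall. The two ends of the chain, N7 and N1, are the atoms that take up new bonds; N6 takes up none.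

The alkyne is a symmetrical chain: C2 and C8 are joined by a triple bond, and each bears one trifluoromethyl group and no hydrogen. By the labels, C2 is the partner of N7 and C8 is the partner of N1.

The product holds one new five-membered ring of N7, N6, N1, C8 and C2, with C2-C8 as its one double bond. Its three nitrogen atoms carry no formal charge, and each bears its methyl group and two ring bonds, while C2 and C8 each keep their trifluoromethyl group.

Geometries from B3LYP-D3(BJ)/def2-SVP; on them electronic energies in the gas phase, barriers from the separated molecules. At B3LYP-D3(BJ)/def2-SVP this step's barrier is 7.5 kcal/mol, at ωB97M-V/def2-TZVP 12.8 kcal/mol: a move by +5.3 kcal/mol. For that change the class's median is +6.0 kcal/mol over 255 steps computed alike; eight of ten lie between +3.8 kcal/mol and +7.3 kcal/mol; this step lies inside that span. Add the class's median to a barrier at B3LYP-D3(BJ)/def2-SVP: in eight of ten or more of these steps the sum lay within 2.2 kcal/mol of the barrier at ωB97M-V/def2-TZVP; on a next step of the class allow for as much. On this step itself 7.5 kcal/mol with the median added gives 13.5 kcal/mol, 0.7 kcal/mol from the 12.8 kcal/mol at ωB97M-V/def2-TZVP: within that allowance.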